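The forecaster could see the two drawn reactants, the drawn product, the list of bonds that change, and the shape asked for; no energy, no length and no bond order of the calculation was available to it. The structures are these: partner A is `[CH2:3]=[CH:4][C:1](=[CH2:2])C`, which bears C1, C2, C3 and C4, and partner B is `[CH2:6]=[CH:5]C(N)=O`, which bears C5 and C6. In partner A, C1 carries a methyl group and is doubly bonded to C2, while C4 is doubly bonded to C3 and singly bonded to C1. In partner B, C5 carries the amide group and is doubly bonded to the methylene end C6. The product `C[C:1]1=[CH:4][CH2:3][CH2:6][C@H:5](C(N)=O)[CH2:2]1` is a six-membered carbocycle. Two bonds form, C3-C6 and C2-C5. In the drawn structures C3-C4, C1-C2 and C6-C5 each drop to a single bond, and C4-C1 rises to a double bond. The reacting atoms form a ring of six atoms at the saddle point, in the exo arrangement, with the amide carbonyl s-cis to the C6-C5 double bond.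

From these structures the forecaster reasoned that the amide carbonyl pulls electron density out of the double bond of its molecule. It reasoned that the methyl group enriches the four-carbon partner, mainly at C2. The contact of C2 with C5 was mistakenly thought to be the most polarized one (the amide makes C6, not C5, the electrophilic end), but the forecaster judged that C5 also has the least room around it. The forecaster concluded that C2-C5 should be the longer of the two new bonds at the saddle point, and that C3-C6 should be the shorter. For the barrier, the forecaster argued that an amide-bearing alkene and a singly methylated partner should react only with effort. It reasoned that bringing two free molecules into one would add an entropic cost to a free energy counted from the separated molecules. The forecaster inferred that the transition state should be early, since it expected the new bonds to be still long against their final lengths and the double bonds of the four-carbon unit to be only partly given up.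

The geometry comes before the energies. In the calculation the path runs in one stage. The optimised saddle point has a C3-C6 distance of 2.11 Å at the transition state, against a C3-C6 distance of 1.54 Å at the product end of the path. On this distance, the blind forecast of 2.15 Å for C3-C6 at the transition state came out 0.04 Å too long, which counts as a hit. The second new bond shows a C2-C5 distance of 2.41 Å, and the ring is closed with a C2-C5 distance of 1.55 Å at the product end of the path. The blind forecast of 2.45 Å for C2-C5 at the transition state came out 0.04 Å too long, which counts as a hit.

How much bonding these distances carry is a question of bond orders, and for what comes next the charges are IAO charges and the bond orders are of Wiberg's kind, in the IAO basis, at B3LYP-D3(BJ)/def2-SVP. The population analysis assigns a bond order of 0.43 for C3-C6 at the transition state and a bond order of 0.29 for C2-C5. Within the carbon skeleton of partner A it finds a bond order of 1.49 for C3-C4, a bond order of 1.54 for C1-C2 and a bond order of 1.33 for C4-C1. The alkene bond of partner B stands at a bond order of 1.48 for C6-C5. Expressed as progress, the two forming bonds have made 36% of their change in bond order on average. As to the position of the saddle point along the path, the blind forecast that the transition state would be early holds: this is an early transition state.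

There remains the height of the saddle point and the energy of the ring that lies beyond it. By convention, energies are given in free energy (harmonic, 1 M) at ωB97M-V/def2-TZVP//B3LYP-D3(BJ)/def2-SVP in the gas phase, unless something else is named, and a barrier is counted from the separated molecules. Ring formation comes with a reaction energy in free energy (harmonic, 1 M) between the separate, relaxed molecules of the two sides at ωB97M-V/def2-TZVP//B3LYP-D3(BJ)/def2-SVP in the gas phase that comes to -30.7 kcal/mol. A split of the electronic barrier into its parts is also available: the 18.7 kcal/mol of electronic energy to distort partner A, the 9.3 kcal/mol of electronic energy to distort partner B and the electronic interaction energy of -16.2 kcal/mol between them add up to the barrier of 11.8 kcal/mol in electronic energy above the separated molecules at B3LYP-D3(BJ)/def2-SVP in the gas phase. The quantity that was asked for is the free energy of activation, for which the calculation gives a 30.6 kcal/mol barrier in free energy (harmonic, 1 M) above the separated molecules at ωB97M-V/def2-TZVP//B3LYP-D3(BJ)/def2-SVP in the gas phase. Against that value, the blind forecast of 29.0 kcal/mol for the barrier in free energy (harmonic, 1 M) above the separated molecules at ωB97M-V/def2-TZVP//B3LYP-D3(BJ)/def2-SVP in the gas phase came out 1.6 kcal/mol too low, which counts as a hit.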